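Which bonds have to be made and broken, and between which named atoms, in `C[C:7](C[CH:9]=O)=[C:3](N)N>>C[C@@:7]1([CH:3](N)N)C[C:9]1=O`? A class here gathers steps in which the same bonds change; in this step a carbon-carbon bond forms, a carbon-hydrogen bond forms, a carbon-hydrogen bond breaks and a carbon-carbon double bond becomes a single bond; its fellow members are steps that start from one molecule, from a public data set, recomputed here. The sorting looks at the changing bonds and at which of them share an atom, at nothing beyond in the molecule; the members hold up to 9 non-hydrogen atoms.

Which bonds are these in the drawing? C3-H9 and C7-C9 form, C9-H9 breaks, and C3-C7 drops to a single bond.

What does the reactant carry at these atoms? It is one open-chain molecule. C3 and C7 are the two ends of its carbon-carbon double bond. C3 carries two amino groups and no hydrogen. C7 carries a methyl group and a methylene group. That methylene group links C7 to C9, the carbon of an aldehyde group, which bears the oxygen and H9.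

Which atoms make up the reacting ring? At the saddle point C3, H9, C9 and C7 form a ring of four atoms.

What is new in the product? The C7-C9 bond closes a three-membered carbon ring made of C7, the methylene carbon and C9. C9 is now the carbonyl carbon of a ketone within that ring and bears no hydrogen. C7 now bears four different groups and is a stereocentre, drawn in one configuration. C3, outside the ring, bears H9 beside its two amino groups.

In this class one molecule passes through the saddle point; level, geometries and harmonic frequencies: B3LYP-D3(BJ)/def2-SVP; an ideal gas, 298.15 K, 1 atm; barriers count from the minimum at the reactant end of the path. To the electronic barrier are added the changes in zero-point energy and thermal enthalpy and the entropy term, which is minus the temperature times the change in entropy. This step's barrier goes from 65.2 kcal/mol in electronic energy to 64.1 kcal/mol in free energy: by -1.1 kcal/mol. In the 53 steps counted for this class the median correction is -3.0 kcal/mol, four in five from -4.1 kcal/mol to -1.1 kcal/mol; this step's correction lies at the upper end of that range. Taking 3.0 kcal/mol off the electronic barrier of each of these steps gave the one in free energy to within 1.9 kcal/mol in at least four cases in five: the margin to keep. Applied here the rule yields 62.2 kcal/mol, the calculation 64.1 kcal/mol; that leaves 1.9 kcal/mol, which is inside the margin.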